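In `CC(=O)c1cccc([C:1](=[O:9])[CH2:3][C:5](=[O:2])[O-:8])c1>>CC(=O)c1cccc([C:1]([O-:9])=[CH2:3])c1.[C:5](=[O:2])=[O:8]` one bond has to break, C5-C3. As drawn, O8-C5 rises to a double bond, C3-C1 rises to a double bond, and C1-O9 drops to a single bond. As drawn, from left to right, this step is a loss of carbon dioxide from a beta-keto carboxylate.

Check each atom of the drawing in turn. C5 is the carboxylate carbon, carrying O2 and O8. C3 is the methylene carbon between C5 and C1. C1 is the ketone carbon, carrying O9 and attached to the benzene ring. The negative charge is drawn on O8 on the left of the arrow and on O9 on the right. The acetyl group at the meta position of the ring is drawn alike on both sides. C5 leaves with O2 and O8 as carbon dioxide, while C1, C3 and O9 stay on the ring.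

Energies and distances have to come from the calculation. Two conventions come ahead of any number. Unless the sentence names something else, read every energy as electronic energy at B3LYP-D3(BJ)/ma-def2-SVP (with p functions on hydrogen) in a conductor-like polarizable continuum model of water and every barrier as measured from the minimum at the reactant end of the path; the geometries were optimised in that medium too. Also, by bond order is meant the Wiberg bond order in the IAO basis. Along the path the bonds change in one stage.

The bond to watch is C5-C3. At what place on the path is it midway through its change? C5-C3 has made half of its change by 46% of the stretch of the path in which the bonds change. Stay with C3 and C5: how far apart are they at the next point, and at what energy? In the calculation, at 51% of the stretch of the path in which the bonds change, the electronic energy at B3LYP-D3(BJ)/ma-def2-SVP (with p functions on hydrogen) in a conductor-like polarizable continuum model of water is 20.5 kcal/mol above the minimum at the reactant end of the path, with C5-C3 at 2.19 Å (bond order 0.41).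

Now the saddle point itself. Where does the transition state lie? 77% of the stretch of the path in which the bonds change lies before the transition state. And how far has C5-C3 changed by then, in bond order? At the transition state the breaking bond stands at 84% of its change in bond order; under 40% counts as early and over 60% as late, so it is late; the per cent of the stretch measures something else, the place on the way. Again C3 and C5: how far apart at that place, and at what energy? On the computed path, at 77% of the stretch of the path in which the bonds change, the electronic energy at B3LYP-D3(BJ)/ma-def2-SVP (with p functions on hydrogen) in a conductor-like polarizable continuum model of water is 23.6 kcal/mol above the minimum at the reactant end of the path, with C5-C3 at 2.51 Å (bond order 0.15). For the whole step, the calculation gives a 21.9 kcal/mol reaction energy at B3LYP-D3(BJ)/ma-def2-SVP (with p functions on hydrogen) in a conductor-like polarizable continuum model of water, in electronic energy, between the minima at the two ends of the path.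

How high is the barrier, and what does a second level of theory make of it? The path's own barrier comes to a 23.6 kcal/mol barrier at B3LYP-D3(BJ)/ma-def2-SVP (with p functions on hydrogen) in a conductor-like polarizable continuum model of water, in electronic energy, above the minimum at the reactant end of the path. Beside it stands a 23.5 kcal/mol barrier at ωB97M-V/def2-TZVP//B3LYP-D3(BJ)/ma-def2-SVP (with p functions on hydrogen) in a conductor-like polarizable continuum model of water, in electronic energy, above the minimum at the reactant end of the path.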